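The bonds to be made and broken are those of `Clc1ccccc1-c1cccc[n:6]1.C[C:4](=[O:5])[O:1][OH:9]>>Clc1ccccc1-c1cccc[n+:6]1[O-:9].C[C:4]([OH:5])=[O:1]`: N6-O9 and H9-O5 form, and O9-H9 and O9-O1 break. As drawn, from left to right, this step is an oxidation of a pyridine at nitrogen to its N-oxide by a peracid. The pyridine `Clc1ccccc1-c1cccc[n:6]1` is a six-membered ring with N6 as its one nitrogen. As drawn, N6 is bonded to two ring carbons and carries neither a hydrogen nor a charge. One of those two carbons carries a hydrogen; the other bears a second six-membered ring, a chlorophenyl group, whose chlorine stands on the carbon next to the bond between the two rings. The oxidant `C[C:4](=[O:5])[O:1][OH:9]` is peracetic acid. Its C4 carries a methyl group, a double bond to O5 and a single bond to O1, and the chain runs on from O1 through O9 to H9. O9 passes from O1 to N6, and H9 passes from O9 to O5. The product `[O-:9][n+:6]1ccccc1-c1ccccc1Cl` has O9 as the one substituent on N6, with a formal positive charge on N6 and a formal negative charge on O9. The second product `C[C:4](=[O:1])[OH:5]` is acetic acid, with the former H9 on O5. In this molecule O1-C4 rises to a double bond and C4-O5 drops to a single bond, and O1 has C4 as its one partner. Nothing was optimised in a solvent model: the gas-phase geometries are kept, and the energy in such a model is computed on them as they are; barriers are heights above the separated molecules; the level is B3LYP-D3(BJ)/def2-SVP throughout, and the kind of energy is electronic. The barrier of this step is 6.5 kcal/mol in a conductor-like polarizable continuum model of acetonitrile, 8.4 kcal/mol in the SMD (solvation model based on density) continuum model of acetonitrile: a change of +1.9 kcal/mol. Looking at all 55 counted steps of this class, the median of the shifts is +1.4 kcal/mol, and +0.9 kcal/mol to +1.7 kcal/mol is the span of eight in ten; this step belongs to those counted and lies above that span. For a further step that belongs to this class, the barrier in the conductor-like model of acetonitrile plus 1.4 kcal/mol serves as the estimate of the one in the SMD model of acetonitrile, the margin being 0.5 kcal/mol, the span's greatest distance from the median; the margin speaks of the shift alone and leaves open whether either model is right. Carried out on this step, the rule gives 6.5 kcal/mol plus 1.4 kcal/mol, that is 7.9 kcal/mol; computed in the SMD model of acetonitrile, the barrier is 8.4 kcal/mol, and that leaves 0.5 kcal/mol, inside the margin; without the 1.4 kcal/mol of the rule the gap is 1.9 kcal/mol; a step past the span's end nearer the median may still be inside the margin, which goes by the longer side. On the same geometries the more reliable ωB97M-V/def2-TZVP puts this step's gas-phase barrier 11.1 kcal/mol higher than B3LYP-D3(BJ)/def2-SVP does.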